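What do the drawn structures alone say? In the reactant `[H]/[N:6]=[C:4](\[C:2]#[C:3][NH2:5])[CH:8]=C` the imine carbon C4 carries three neighbours: the nitrogen N6 by a double bond, the alkyne carbon C2, and the vinyl carbon C8. The alkyne runs from C2 to C3, and C3 bears the amino nitrogen N5. In the product `C=[CH:8][C:2]([C-:3]=[NH2+:5])=[C:4]=[NH:6]` the vinyl group sits on C2. So one bond forms, C8-C2, and one bond breaks, C4-C8. C4 ends as the middle atom of a cumulated chain between C2 and N6, the C2-C3 triple bond drops to a single bond, C3-N5 rises to a double bond, C3 is drawn with a negative formal charge, and N5 is drawn with a positive one. At the transition state the reacting atoms C8, C4 and C2 make a ring of three atoms.

What would one expect from that alone? The forecaster reasoned that an ordinary conjugated molecule here passes into a cumulene with separated charges and a carbene-like carbon. It expected the barrier to be high, and it thought that the amino nitrogen and the vinyl group would ease it somewhat. The forecaster pictured C8 bridging C4 and C2 at the saddle point, so that the two bonds should change hand in hand. The forecaster judged the step to be strongly uphill, so the transition state should lie late. It expected no hidden intermediate, so the path should run in one stage.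

Before any number is believed, two things have to be known: what the energies refer to and how a bond is gauged. On the energies, what follows is electronic energy at B3LYP-D3(BJ)/def2-SVP in the gas phase wherever nothing else is named, with each barrier counted from the minimum at the reactant end of the path. On the gauges, the charges are IAO charges and the bond orders are of Wiberg's kind, in the IAO basis.

Where do the migrating carbon and its two partners stand at the opening of the bond changes, and what has been paid there? In the calculation, 1% into the stretch of the path in which the bonds change, the electronic energy at B3LYP-D3(BJ)/def2-SVP in the gas phase stands at 21.1 kcal/mol above the minimum at the reactant end of the path; C8-C2 is 2.34 Å long (bond order 0.02), C4-C8 is 1.51 Å long (0.96).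

The next thing to ask is how high the top of the path stands. The computed path has a barrier of 58.2 kcal/mol in electronic energy above the minimum at the reactant end of the path at B3LYP-D3(BJ)/def2-SVP in the gas phase. A sceptic asks for a second functional on the same geometry, and that gives a barrier of 60.7 kcal/mol in electronic energy above the minimum at the reactant end of the path at ωB97M-V/def2-TZVP//B3LYP-D3(BJ)/def2-SVP in the gas phase. Set against the height, the blind forecast of 45.0 kcal/mol for the barrier in electronic energy above the minimum at the reactant end of the path at B3LYP-D3(BJ)/def2-SVP in the gas phase lies 13.2 kcal/mol under the calculated value.

Where on the path is that top? By the optimised saddle point, the transition state lies at 48% of the stretch of the path in which the bonds change. As to its position, the blind forecast that the transition state would be late does not hold: judged by how far the bond changes have come, the transition state is central.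

What of the sequence of the two bonds? For the new bond, C8-C2 is half changed at 45% of the stretch of the path in which the bonds change; for the old one, C4-C8 is half changed at 48% of that stretch. The blind forecast that the two bonds would change together along the path is left without a verdict here.

Does anything interrupt the way across? On the profile's shape: the forecast that the path would run in one stage holds: the path runs in one stage.

What remains is to look at the same three atoms at the far end, with the vinyl carbon on its new partner. There, 100% into the stretch of the path in which the bonds change, the electronic energy at B3LYP-D3(BJ)/def2-SVP in the gas phase stands at 24.4 kcal/mol above the minimum at the reactant end of the path; C8-C2 is 1.50 Å long (bond order 0.96), C4-C8 is 2.34 Å long (0.03).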